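`[Au+:1]<-1(<-[C:5](#[C:4]1C)c1cc(ccc1[NH2:2])C1=Cc2c(cc(N)cc2)S1(=O)=O)<-[C:3]1N(c2c(C)cc(C)cc2C)CCN1c1c(C)cc(cc1C)C`

Start with what both sides of this step share: Au1 stays bonded to C3, and the sulfone ring with its fused aminobenzene ring stays attached to the aryl ring, para to N2. Here is the step: `[Au+:1]<-1(<-[C:5](#[C:4]1C)c1cc(ccc1[NH2:2])C1=Cc2c(cc(N)cc2)S1(=O)=O)<-[C:3]1N(c2c(C)cc(C)cc2C)CCN1c1c(C)cc(cc1C)C>>[Au:1](<-[C:3]1N(c2c(cc(cc2C)C)C)CCN1c1c(C)cc(C)cc1C)[C:5]1c2cc(C3S(=O)(=O)c4c(ccc(N)c4)C=3)ccc2[NH2+:2][C:4]=1C`. Arrows in the drawing mark ligand atoms that lend electrons to the metal, and arrows from neighbouring carbons stand together for one side-on hold. The ligands on Au1 at the start include a dimesityl imidazolidinylidene carbene. The other partner on gold is the alkyne C5-C4, with a methyl group on C4 and the aryl ring on C5, and N2 is an amino group on the ring carbon next to the one bearing C5. What happens here is the attack of an ortho heteroatom on an aryl alkyne bound to gold. As drawn, C4-N2 forms, and Au1-C4 breaks. The source of the coordinates and energies is a neural network potential named OrbMol v2. The system is a singly charged cation, taken without a counterion.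

The forecaster had the structures, the type of step, the method and a remark on the start, and no number. It began with the carbene, a strong donor with bulky mesityl flanks, which it took to hold gold as a linear cation that activates the alkyne well, if less strongly than a weaker donor would, with the flanks too far from the reacting carbons to add much cost. It pictured the alkyne slipped toward C5, leaving C4 the more electrophilic carbon, with the methyl on C4 helping to carry positive charge while adding some crowding. It judged N2 a weakened nucleophile, its lone pair partly delocalised and the sulfone-bearing vinyl group para to it draining it further. The ring closure looked awkward too, as the nitrogen had to reach C4 across a rigid, nearly linear arm while the alkyne bent strongly, and the forecaster settled on a moderate barrier. For the end of the step it weighed a new carbon-nitrogen sigma bond and a strong gold-vinyl bond against a localised ammonium centre that had lost its lone-pair conjugation, and with no base to remove a proton it let these nearly cancel, leaving the step a touch uphill. A step that near to neutral, it reasoned, should have a somewhat late saddle, with Au1-C4 well along the way from its starting length to its final one.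

OrbMol v2 approximates ωB97M-V/def2-TZVPD, and a small network taught at this level on like steps corrected the electronic energies. Take the energies first. Energies are gas-phase electronic energy, counted from the starting form. The path crosses a saddle point 15.9 kcal/mol above the start and leaves a barrier that comes to 18.7 kcal/mol for the way back. A single initial conformer lies behind the barrier. Counted from the start, the final form is 2.8 kcal/mol lower. The electronic energies hold no zero-point energy. On the barrier the forecaster offered 17.0 kcal/mol, which is 1.1 kcal/mol too high. The forecast of 2.0 kcal/mol for the end minus the start lay 4.8 kcal/mol too high.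

In the final form a new five-membered ring holds N2, C4, C5 and the aryl carbons between them, and N2 carries the positive charge. At the top of the barrier C4-N2 is 2.29 Å, in the final form 1.53 Å. The guess of 1.95 Å for C4-N2 at the transition state ended up 0.34 Å too short. Au1-C4 runs from 2.23 Å in the starting form to 2.77 Å at the top of the barrier and to 3.09 Å in the final form. On Au1-C4 at the transition state the forecaster gave 2.70 Å, which is 0.07 Å too short. Gold ends on C5 alone, with C3 across from it. Au1-C5 passes from 2.23 Å in the starting form to 2.08 Å at the top of the barrier and to 2.04 Å in the final form. At the top of the barrier C5-C4 reads 1.26 Å; it is 1.23 Å in the starting form and 1.33 Å in the final form. The angle Au1-C5-C4 reads 109° at the top of the barrier, against 74° in the starting form and 131° in the final form. At the top of the barrier the angle C3-Au1-C5 is 173°, in the final form 174°. Au1-C3 is 2.04 Å in the starting form, 2.03 Å at the top of the barrier and 2.04 Å in the final form.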